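`C/[N+:4]([CH2-:8])=[CH:5]/C#N.CN(C)[CH:1]=[CH2:6]`

Start with the bonds you have to make, C5-C6 and C8-C1, and read them off the reaction as drawn: `C/[N+:4]([CH2-:8])=[CH:5]/C#N.CN(C)[CH:1]=[CH2:6]>>CN(C)[C@@H:1]1[CH2:8][N:4](C)[C@H:5](C#N)[CH2:6]1`. As drawn, from left to right, this step is a 1,3-dipolar cycloaddition of an azomethine ylide to an alkene. What has to give way for them? C6-C1 and N4-C5 each drop to a single bond. Now take the two molecules in turn, and you will see what sits at each reacting atom. What do you find in the ylide, `C/[N+:4]([CH2-:8])=[CH:5]/C#N`? Its nitrogen, N4, carries a formal positive charge and a methyl group. N4 is joined by a single bond to C8, a methylene end with a formal negative charge, and by a double bond to C5, which bears one hydrogen and the cyano group. And the alkene, `CN(C)[CH:1]=[CH2:6]`? There C1 bears one hydrogen and the dimethylamino group, while C6 is a methylene end. What is new in the product, `CN(C)[C@@H:1]1[CH2:8][N:4](C)[C@H:5](C#N)[CH2:6]1`? You now have a five-membered ring of C1, C8, N4, C5 and C6, with no formal charge on any of its atoms, and the dimethylamino group, the cyano group and the methyl group are all ring substituents.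
B3LYP-D3(BJ)/def2-SVP, gas phase, for energies, geometries and harmonic frequencies alike; in this class two molecules meet at the saddle point, and both barriers count from the separated molecules. No vibration is ever at rest; what all of them keep at absolute zero is the zero-point energy, and its change enters the barrier. A correction of +1.7 kcal/mol leads from this step's barrier of 4.5 kcal/mol in electronic energy to 6.2 kcal/mol with zero-point energy. The class is counted over 62 steps: their median correction is +1.6 kcal/mol, and four in five of them fall between +1.2 kcal/mol and +1.8 kcal/mol; the step told here lies inside that range. Adding 1.6 kcal/mol to the electronic barrier of each of these steps gave the one with zero-point energy to within 0.4 kcal/mol in at least four cases in five: the margin to keep. Checked on this step itself: 6.1 kcal/mol from the rule, 6.2 kcal/mol from the calculation, a distance of 0.1 kcal/mol, inside the margin.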